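`c1ccc2[n:7]cc3c(C(=O)c4n(c5ccccc5c4C3=O)C(C)C)c2c1.[Br:3][CH2:8]C=C`

The bonds to track are N7-C8 and C8-Br3, in this reaction: `c1ccc2[n:7]cc3c(C(=O)c4n(c5ccccc5c4C3=O)C(C)C)c2c1.[Br:3][CH2:8]C=C>>c1[n+:7](c2ccccc2c2C(=O)c3n(c4c(c3C(c12)=O)cccc4)C(C)C)[CH2:8]C=C.[Br-:3]`. N7-C8 forms and C8-Br3 breaks. The change drawn is a substitution of halide by a pyridine-type nitrogen. In the substrate N7 is a ring nitrogen bearing no substituent; in the allyl bromide C8 is the methylene carbon that holds Br3 and the vinyl group. In the product N7 carries the allyl group and a formal positive charge, and Br3 stands alone as bromide. The isopropyl group is on the other ring nitrogen, and that nitrogen changes none of its bonds. The left side shows two neutral molecules, the right side two ions.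

Note to self: this is one saddle point, and I want its numbers kept apart. How high does the barrier lie? What happens to that number when the kind of energy changes? And with two partners, where does the count begin?

Ground rules: the zero is the separated molecules, in gas-phase electronic energy, save where noted. Both geometries and energies were taken from OrbMol v2 (a neural network potential). The step carries a barrier that comes to 28.4 kcal/mol in electronic energy above the isolated molecules. The barrier rests on one initial conformer.

The next rung is free energy, with its low modes treated after Grimme. In that treatment each vibration's entropy lies between that of a harmonic oscillator and that of a free rotor, the softer vibrations closer to the rotor, while zero-point energy and enthalpy stay harmonic. Going over, on the scale of free energy (low modes after Grimme, 298 K, 1 atm), the barrier counted from the separated molecules stands 14.1 kcal/mol above its value in electronic energy. In this kind of energy the step carries a barrier that comes to 42.5 kcal/mol in free energy above the isolated molecules.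

Now the zero of the count. Two partners offer two zeros: the molecules apart, or the pair they form. From the complex of the two partners the electronic barrier is 6.1 kcal/mol higher than from the isolated molecules. The same saddle point then shows a barrier that comes to 34.5 kcal/mol in electronic energy above the two partners' complex. With free energy on that zero, the step carries a barrier that comes to 35.9 kcal/mol in free energy above the partners' complex. The potential imitates ωB97M-V with def2-TZVPD.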